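`Fc1ccc([Se@:4]([CH2:5][CH3:3])=[O:6])cc1`

Start with the selenium atom, Se4, and what you can read off around it: an ethyl group, a doubly bonded oxygen, O6, and a benzene ring that carries fluorine para to selenium. Here is the step as drawn: `Fc1ccc([Se@:4]([CH2:5][CH3:3])=[O:6])cc1>>[CH2:3]=[CH2:5].Fc1ccc([Se:4][OH:6])cc1`. As drawn, from left to right, this step is a selenoxide syn elimination.

Take the reactant piece by piece. What is the ethyl group made of? C5 is its methylene carbon, bonded to Se4 and to C3. C3 is its methyl carbon, and one of its three hydrogens will be called H3. That is the hydrogen to watch. No formal charge is drawn on Se4 or on O6, and the drawing gives Se4 a defined configuration in the reactant.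

How are the reacting atoms connected? O6 is attached to Se4, Se4 to C5, C5 to C3, and C3 to H3. Count along that chain and you have five atoms, with O6 at one end and H3 at the other. How many molecules are there? One on the left, two on the right. The benzene ring and its fluorine take no part in the change of bonds.

Now the bonds. Two bonds break: H3-C3 and C5-Se4. One bond forms: H3-O6, and it joins the two ends of the chain. C3-C5, a single bond on the left, rises to a double bond, and Se4-O6 drops from a double to a single bond. What stands on the right, then? Ethene, with C3 and C5 as its two methylene ends, and a selenium compound in which Se4 bears the fluorinated ring and O6, while O6 bears the former H3.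

Counted from the reactant at its lowest located minimum; in this class one molecule passes through the saddle point; all at B3LYP-D3(BJ)/def2-SVP in the gas phase, the geometries and harmonic frequencies too. The energy that vibrations keep at absolute zero, the zero-point energy, differs between starting point and saddle point: that difference is added. The barrier goes from 19.1 kcal/mol in electronic energy to 15.7 kcal/mol with zero-point energy: by -3.4 kcal/mol. 69 reactions of the class are counted: their median correction is -3.6 kcal/mol, and four of five run from -3.9 kcal/mol to -3.3 kcal/mol. For a further reaction of the class: its electronic barrier less 3.6 kcal/mol, margin 0.3 kcal/mol: enough in at least four of five counted reactions. 19.1 kcal/mol less 3.6 kcal/mol leaves 15.5 kcal/mol; computed: 15.7 kcal/mol; the gap, 0.2 kcal/mol, lies inside the margin. With the geometries unchanged, a better level, ωB97M-V/def2-TZVP, gives this step an electronic barrier of 26.9 kcal/mol.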